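`c1ccc(C[N+:9]([BH3-:4])=[CH2:6])cc1`

Nitrogen N9 in `c1ccc(C[N+:9]([BH3-:4])=[CH2:6])cc1` carries three groups: a benzyl group, the boron atom B4 and the methylene carbon C6. The drawing puts a formal positive charge on N9 and a formal negative charge on B4. C6 is doubly bonded to N9 and bears two hydrogens, while B4 bears three hydrogens, one of them named H4. On the product side stands `c1ccc(C[N:9]([BH2:4])[CH3:6])cc1`, where C6 has become a methyl carbon and B4 keeps two hydrogens. As drawn, from left to right, this step is a hydride shift from boron to carbon in the Lewis adduct of a borane and an imine. The step starts from the Lewis adduct of the borane and the imine, and the B-N bond stays; the saddle point and the path are computed here for that adduct alone, in the gas phase. Read from the drawings, H4-C6 forms and B4-H4 breaks in the same step, C6-N9 drops to a single bond, and B4-N9 is drawn single on both sides. B4 and C6 are both bonded to N9, and H4 has to pass from one to the other. How long are the two reacting bonds at the saddle point? How far has each come there, and what happens around N9? How high is the barrier, and where does the step end?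

The calculation locates a saddle point with a single imaginary frequency of 349i cm-1, and its structure has 2.07 Å for H4-C6 and 1.25 Å for B4-H4 at the transition state. The two ends of the path supply the reference: B4-H4 measuring 1.22 Å at the reactant end of the path and H4-C6 measuring 1.10 Å at the product end of the path. What moves in the imaginary mode? Of the stretching of the two forming and breaking bonds in the imaginary mode, H4-C6 makes up 99%. The bond orders are of Wiberg's kind, in the IAO basis and the charges are IAO charges, at B3LYP-D3(BJ)/def2-SVP. The optimised saddle point carries H4-C6 with a bond order of 0.07 at the transition state and B4-H4 with a bond order of 0.85. Around N9, the structure has C6-N9 with a bond order of 1.57 and B4-N9 with a bond order of 0.63. How far along its way does each reacting bond stand? H4-C6 has made 7% of its change in bond order, and B4-H4 has made 14% of its change in bond order. The two forming and breaking bonds have made 10% of their change in bond order on average. Where between reactant and product does this point lie? This is an early transition state, and the path runs in one stage. What charges do B4 and C6 carry on the way? The path opens with a charge of -0.36 e on B4 at the reactant end of the path and a charge of -0.08 e on C6. Then come a charge of -0.28 e on B4 at the transition state and a charge of 0.01 e on C6.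

Only now does energy enter the account. Unless something else is named, an energy here is an enthalpy at ωB97M-V/def2-TZVP on geometries from B3LYP-D3(BJ)/def2-SVP in the gas phase and a barrier is counted from the reactant at its lowest located minimum. In the calculation, the barrier in enthalpy above the reactant at its lowest located minimum in the gas phase, always with the saddle point and the minima on both sides as optimised at B3LYP-D3(BJ)/def2-SVP, comes to 28.7 kcal/mol at B3LYP-D3(BJ)/def2-SVP, 27.8 kcal/mol at M06-2X/6-31G(d), 27.6 kcal/mol at ωB97X-D/6-311+G(d,p), 28.0 kcal/mol at ωB97X-D/def2-SVP and 27.3 kcal/mol at ωB97M-V/def2-TZVP. What does a surrounding medium do to that height? At B3LYP-D3(BJ)/def2-SVP, in electronic energy, the SMD (solvation model based on density) continuum model of toluene in place of the gas phase raises the barrier, counted from the reactant at its lowest located minimum, by 1.6 kcal/mol. At B3LYP-D3(BJ)/def2-SVP, in electronic energy, the SMD (solvation model based on density) continuum model of acetonitrile in place of the gas phase raises the barrier, counted from the reactant at its lowest located minimum, by 3.1 kcal/mol. The step closes with a -28.6 kcal/mol reaction energy at ωB97M-V/def2-TZVP//B3LYP-D3(BJ)/def2-SVP in the gas phase, in enthalpy, between the reactant and the product, each at its lowest located minimum.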